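The step: `C[C:9]#[N+:8][N-:2]/[C:7](C)=[N:6]/c1ccc(C(F)(F)F)cc1>>C[c:9]1[n:8][n:2][c:7](C)[n:6]1-c1ccc(C(F)(F)F)cc1`. Made and broken: C9-N6 forms, and no bond breaks. The step drawn here, read from left to right, is a ring closure of an N-imidoyl nitrile imine to a 4H-1,2,4-triazole.

Reading the left side along the chain: C9 carries a methyl group and has a triple bond to N8, which bears the formal plus charge. N2 bears the formal minus charge and is joined to C7. C7 carries the other methyl group and has a double bond to N6. N6 carries a phenyl ring with a trifluoromethyl group in the para position. So the new bond joins the two ends of this chain. The ring in the product has five atoms, with a methyl group on each of its two carbons and the aryl group on the nitrogen between them.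

The left side draws C9-N8 as a triple bond, C7-N6 as a double bond and N2-C7 as a single bond. On the right, each of them is a ring bond. That leaves the open questions. How far has C9-N6 come at the saddle point? What has happened meanwhile to the bonds around it? Do the charges at the two ends of the new bond shift on the way there? How high is the climb, and where does the step end?

A note for later: by bond order is meant the Wiberg bond order in the IAO basis, by charge the IAO charge, at B3LYP-D3(BJ)/def2-SVP.

The optimised saddle structure has a C9-N6 distance of 2.46 Å at the transition state and a C9-N6 bond order of 0.17. The same bond ends the path with a C9-N6 distance of 1.39 Å at the product end of the path. C9-N6 has covered 11% of the way to its product bond order at the transition state. The saddle point is early.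

Around the ring being closed, the same structure carries a C9-N8 bond order of 2.29 at the transition state, a C7-N6 bond order of 1.61 and an N2-C7 bond order of 1.22.

Now the charges at the two ends. C9 starts with a charge of 0.10 e on C9 at the reactant end of the path and has a charge of 0.16 e on C9 at the transition state. For N6 the computed values are a charge of -0.36 e on N6 at the reactant end of the path and a charge of -0.35 e on N6 at the transition state.

On to the energies, with one convention: what follows is enthalpy at ωB97M-V/def2-TZVP on geometries from B3LYP-D3(BJ)/def2-SVP in the gas phase wherever nothing else is named, with each barrier counted from the reactant at its lowest located minimum. The path has a single stage. The climb to the saddle point comes out as a barrier of 3.4 kcal/mol in enthalpy above the reactant at its lowest located minimum at ωB97M-V/def2-TZVP//B3LYP-D3(BJ)/def2-SVP in the gas phase. The step closes with a -55.0 kcal/mol reaction energy in enthalpy between the separate, relaxed molecules of the two sides at ωB97M-V/def2-TZVP//B3LYP-D3(BJ)/def2-SVP in the gas phase.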